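How far apart do the two kinds of calculation put the barrier of this step, and what do I allow for on a next step of its class?

Start from the drawing of the step, `N/[CH:2]=[C:7](/O)C[C:9](O)=[O:1]>>N[CH:2]1[O:1][C:9]2(O)C[C:7]21O`, where an amino group and one hydrogen sit on C2, and a hydroxyl group sits on C7. A class here gathers steps in which the same bonds change; in this step a carbon-carbon bond forms, a carbon-oxygen bond forms, a carbon-carbon double bond becomes a single bond and a carbon-oxygen double bond becomes a single bond; its fellow members are steps that start from one molecule, from a public data set, recomputed here. In the steps of one class the same bonds change and the same ones share an atom; the members have at most 9 non-hydrogen atoms.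

The reactant is one open chain of four carbons. C2 and C7 share the carbon-carbon double bond, a methylene carbon links C7 to C9, and C9 is the carbon of a carboxylic acid group, with a hydroxyl group and a double bond to O1. Four atoms react: C2, C7, C9 and O1. C9-C7 forms and C2-O1 forms; C7-C2 drops to a single bond and C9-O1 drops to a single bond. The product is a bicyclic molecule, in which a three-membered ring of C7, C9 and the methylene carbon shares C9-C7 with a four-membered ring of C2, O1, C9 and C7. O1 is now a ring oxygen between C2 and C9, and C7 and C9 each bear a hydroxyl group at the ring fusion.

On geometries from B3LYP-D3(BJ)/def2-SVP throughout: electronic energies in the gas phase, with barriers from the minimum at the reactant end of the path. From B3LYP-D3(BJ)/def2-SVP to ωB97M-V/def2-TZVP this step's barrier goes from 71.8 kcal/mol to 70.5 kcal/mol: by -1.3 kcal/mol. The 118 steps of its class computed alike show -2.7 kcal/mol in the median for that change, eight of ten between -4.7 kcal/mol and -1.2 kcal/mol: this step lies inside that span. To estimate the barrier at ωB97M-V/def2-TZVP of a next step computed alike, take its barrier at B3LYP-D3(BJ)/def2-SVP, add the median of the class and keep 2.0 kcal/mol as allowance; eight of ten or more of the counted steps lay inside. If nothing is added, this step's barrier at B3LYP-D3(BJ)/def2-SVP is 1.3 kcal/mol off the one at ωB97M-V/def2-TZVP; once the median is added the distance is 1.4 kcal/mol (the sum: 69.1 kcal/mol): within the allowance; for this one step adding the median widens the miss. This step is one of the 118 steps counted.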